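The forecaster could see the two drawn molecules, the list of bonds that change, and the method and medium that were to be used. It could see no energy, no distance and no bond order from the calculation. The reaction is `C[N:6]=[CH2:2].[O:3]=[NH+:4][O-:7]>>C[N:6]1[O:7][NH:4][O:3][CH2:2]1`, and partner A is `[O:3]=[NH+:4][O-:7]`, which bears O3, N4 and O7, and partner B is `[CH2:2]=[N:6]C`, which bears C2 and N6. As drawn, partner A is a chain of three atoms, with a positive formal charge on N4, which also carries a hydrogen, and a negative formal charge on O7. Partner B holds the double bond C2-N6, with a methyl group on N6. In the product C2-O3 forms and N6-O7 forms, so a ring of five atoms closes, and the reacting atoms form a ring of five atoms at the saddle point as well.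

The forecaster reasoned that partner A is already bent and would need only a small deformation to reach the saddle point. It thought that the weak and polar framework of partner A stores energy, and that its frontier orbitals should sit close to those of partner B. The forecaster concluded that the barrier should be well within easy reach. It expected the climb to stay above that of the most reactive three-atom partners, since it judged partner B to be a somewhat poorer counterpart than an alkene. On geometry, the forecaster pictured C2 as the electrophilic end of the double bond and O3 as the nucleophilic oxygen. It therefore expected the carbon-oxygen contact to be the closer of the two at the saddle point, with the nitrogen-oxygen contact still further apart. The forecaster held that both new bonds would remain stretched against their product values, and it guessed a central transition state from that.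

Geometry comes before energy. The calculation places C2-O3 at 1.69 Å and N6-O7 at 1.93 Å at the transition state, and the same two contacts end at a C2-O3 distance of 1.44 Å at the product end of the path and an N6-O7 distance of 1.39 Å. For the electronic side, charges are IAO charges and bond orders are Wiberg bond orders in the IAO basis, at B3LYP-D3(BJ)/def2-SVP. On that footing the calculation gives a C2-O3 bond order of 0.64 at the transition state and an N6-O7 bond order of 0.49. Expressed as progress, C2-O3 has covered 70% of the way to its product bond order, while N6-O7 has covered 48% of the way to its product bond order. In the calculation on average the two forming bonds stand at 59% of their change in bond order, and the path has a single stage.

How high is the saddle point? For the energies, the level is M06-2X/def2-TZVP//B3LYP-D3(BJ)/def2-SVP in the gas phase and the energies are given in electronic energy, unless something else is named; a barrier is counted from the separated molecules. The calculation gives a barrier of 39.0 kcal/mol in electronic energy above the separated molecules at M06-2X/def2-TZVP//B3LYP-D3(BJ)/def2-SVP in the gas phase. The next question is what it costs to deform each of the two molecules. In the calculation the electronic distortion energy of partner B at B3LYP-D3(BJ)/def2-SVP in the gas phase, 16.9 kcal/mol, is smaller than that of partner A, 32.1 kcal/mol. At this level, partner A costs more to deform than the forecaster's guess of only a small deformation implied. Beside these costs the calculation gives an electronic interaction energy of -14.4 kcal/mol between the two distorted partners at the transition state at B3LYP-D3(BJ)/def2-SVP in the gas phase. The orbital energies come next. Here the gap from the HOMO of partner A to the LUMO of partner B at B3LYP-D3(BJ)/def2-SVP, 8.6 eV, is larger than the gap from the HOMO of partner B to the LUMO of partner A at B3LYP-D3(BJ)/def2-SVP, 4.6 eV, and in the calculation partner A has taken up 0.17 e of charge at the transition state.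

The verdicts can now be taken item by item. On the carbon-oxygen contact, the blind forecast of 2.05 Å for C2-O3 at the transition state came out 0.36 Å too long. On the nitrogen-oxygen contact, the forecast of 2.30 Å for N6-O7 came out 0.37 Å too long. On the place of the saddle point along the path, the blind forecast that the transition state would be central holds: the transition state is central. On the height of the climb, the blind forecast of 11.0 kcal/mol for the barrier in electronic energy above the separated molecules at M06-2X/def2-TZVP//B3LYP-D3(BJ)/def2-SVP in the gas phase came out 28.0 kcal/mol too low.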